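Which bonds are made and broken in `CNC(=O)/[CH:7]=[CH:4]\[O:6][CH2:5]/[CH:2]=[CH:3]/C>>CNC(=O)[C@@H:7]([C@@H:3](C)[CH:2]=[CH2:5])[CH:4]=[O:6]`, and how far does its barrier depend on the calculation behind it?

The bond to be made is C7-C3, and the bond to be broken is O6-C5. As drawn, from left to right, this step is a Claisen-type [3,3]-sigmatropic rearrangement of an allyl vinyl or allyl aryl ether, sulfide or amine.

Let us read the reactant along its chain. It is an open chain with two carbon-carbon double bonds, one on each side of the ether oxygen O6. On one side, O6 is bonded to C4, which bears one hydrogen and is double-bonded to C7. C7 bears one hydrogen and the methylamide group, attached through its carbonyl carbon, and across the C7-C4 double bond that group stands cis to O6. On the other side, O6 is bonded to the methylene carbon C5, which is bonded to C2, and C2 is double-bonded to C3. C3 bears one hydrogen and a methyl group, and across the C2-C3 double bond the methyl group stands trans to C5.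

Four other bonds change with the two already named. C4-O6 rises to a double bond, C5-C2 rises to a double bond, C7-C4 drops to a single bond and C2-C3 drops to a single bond. At the saddle point, C7, C4, O6, C5, C2 and C3 form a ring of six atoms, in a chair shape.

The product is an open chain with three new features: an aldehyde group made of C4 and O6, a terminal vinyl group made of C2 and C5, and the C7-C3 single bond. C7 now bears the aldehyde carbon, the methylamide group, C3 and one hydrogen. C3 now bears the methyl group, C2, C7 and one hydrogen, and both carbons are stereocentres as drawn.

On geometries from B3LYP-D3(BJ)/def2-SVP throughout: electronic energies in the gas phase, with barriers from the reactant at its lowest located minimum. This step's barrier reads 20.3 kcal/mol at B3LYP-D3(BJ)/def2-SVP and 19.8 kcal/mol at B3LYP-D3(BJ)/def2-TZVP, a move by -0.5 kcal/mol. Of its class 2,091 steps are computed alike: for them that move has a median of -1.3 kcal/mol, and eight of ten lie between -2.2 kcal/mol and -0.1 kcal/mol: this step lies inside that span. Add the class's median to a barrier at B3LYP-D3(BJ)/def2-SVP: in eight of ten or more of these steps the sum lay within 1.2 kcal/mol of the barrier at B3LYP-D3(BJ)/def2-TZVP; on a next step of the class allow for as much. For this step the sum is 19.0 kcal/mol and the barrier at B3LYP-D3(BJ)/def2-TZVP 19.8 kcal/mol: 0.8 kcal/mol apart, within the allowance.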